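Read from the drawing, `C=C[N:9]=[N+:7]=[N-:2].C[C:5]#[C:3]C(F)F>>C=C[n:9]1[n:7][n:2][c:3](C(F)F)[c:5]1C` puts a vinyl group on N9, one end of the azide chain in `C=C[N:9]=[N+:7]=[N-:2]`; the central N7 carries the formal positive charge, and the terminal N2 carries the formal negative charge. In the alkyne `C[C:5]#[C:3]C(F)F`, the triple bond joins C5, which bears a methyl group, to C3, which bears a difluoromethyl group. The step drawn here, read from left to right, is a 1,3-dipolar cycloaddition of an azide to an alkyne. Two bonds form between the two molecules: N9-C5 joins the vinyl-bearing nitrogen to the methyl-bearing carbon, and N2-C3 joins the terminal nitrogen to the carbon with the difluoromethyl group. The product `C=C[n:9]1[n:7][n:2][c:3](C(F)F)[c:5]1C` holds a new five-membered triazole ring made up of N9, N7, N2, C3 and C5, and C5-C3, triple in the alkyne, is one of its ring bonds. The formal charges of the azide are absent from the drawn product. The geometries come from B3LYP-D3(BJ)/def2-SVP; the barriers, electronic energies in the gas phase, count from the complex of the two partners. The barrier of this step: 18.6 kcal/mol at B3LYP-D3(BJ)/def2-SVP; 21.0 kcal/mol at B3LYP-D3(BJ)/def2-TZVP; the move, +2.4 kcal/mol. Computed alike, 93 steps of its class show a median move of +1.9 kcal/mol; eight of ten are found in the span from +1.3 kcal/mol to +2.4 kcal/mol: this step lies at the upper edge of that span. For a next step computed alike expect the barrier at B3LYP-D3(BJ)/def2-TZVP within 0.6 kcal/mol of its barrier at B3LYP-D3(BJ)/def2-SVP plus the class's median: eight of ten or more of the steps counted came within the allowance. Left as they are, this step's two barriers are 2.4 kcal/mol apart; the median puts the sum at 20.5 kcal/mol, a distance of 0.5 kcal/mol: within the allowance. This step is one of the 93 steps counted.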